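We want the bonds that have to be made and broken, named by their atom labels, and for that you need the reaction as drawn: `CC(=O)[C:6]#[N+:5][O-:4].CO[CH:7]=[CH2:1]>>CO[C@@H:7]1[C:6](C(C)=O)=[N:5][O:4][CH2:1]1`. The step drawn here, read from left to right, is a 1,3-dipolar cycloaddition of a nitrile oxide to an alkene. On the left you have two molecules: the nitrile oxide `CC(=O)C#[N+][O-]` and the alkene `C=COC`. On the right you have one, the product `CO[C@H]1CON=C1C(C)=O`.

What has to be made? Compare the two sides and you find two new bonds. C6-C7 forms, joining the carbon of the nitrile oxide to the alkene carbon that bears the methoxy group. O4-C1 forms, joining the terminal oxygen of the nitrile oxide to the methylene end of the alkene.

And what has to be broken? Nothing is severed in this drawing: each pair of atoms bonded on the left is still bonded on the right. The drawing does show two changes of bond order. C6-N5 is a triple bond on the left, and it drops to a double bond in the product. C7-C1 is a double bond on the left, and it drops to a single bond. N5 and O4 stay joined, by a line drawn single on both sides.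

What about formal charges? The nitrile oxide has a formal plus on N5 and a formal minus on O4. The product is drawn with neither.

Now, what does this step carry at its reacting atoms? C6 bears an acetyl group, attached through its carbonyl carbon, and that group stays on C6 in the product. C7 bears a methoxy group and one hydrogen. C1 bears two hydrogens and no substituent, and it remains a methylene in the product, now bonded to O4 and C7.

Count round the product: C7, C6, N5, O4, C1, then back to C7. That is a five-membered ring, and C7 is a stereocentre in it, drawn with one configuration. At the saddle point, the reacting atoms form a ring of five atoms.

Where between the two ends does that saddle point lie? A path was followed from it down to both ends.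

Energies are electronic, at B3LYP-D3(BJ)/def2-SVP in the gas phase, counted from the complex of the two partners; how far a bond has come means the share made of its change in Wiberg bond order between the path's two ends. 18.3 kcal/mol is the barrier, -29.5 kcal/mol the reaction energy. At the saddle point C6-C7 measures 2.14 Å (bond order 0.34) and O4-C1 measures 2.29 Å (bond order 0.25). The 1,461 steps of its class, computed alike, have a median of 26% for how far the two forming bonds have come at the saddle point, and eight of ten lie between 21% and 31%; here it is 31% on the mean: this step lies at the upper edge of that span, within a point of its end. Up to a reaction energy of -34.6 kcal/mol, their median, these steps make up the more downhill half, with saddle points at a median of 24%; the other half at 29%: in this class the bonds have come less far at the saddle points of the more downhill steps; this step is of the less downhill half. Beside two other classes computed alike, from the most downhill on, each with its median reaction energy and the median of how far the bonds have come at its saddle points: this step's own class, 1,461 steps: -34.6 kcal/mol, 26%; 415 steps of the kind a 1,3-dipolar cycloaddition of a nitrone to an alkene: -20.9 kcal/mol, 39%; 128 steps of the kind a loss of dihydrogen from a five-membered ring (a 1,4-elimination across the ring): +10.1 kcal/mol, 47%. In this step's class the bonds have come within 5 points of the class's median in eight of ten or more of the steps: so much to allow for on a next step of the class; less far the more downhill that next step is. With the geometries unchanged, a better level, ωB97M-V/def2-TZVP, gives this step a reaction energy of -38.0 kcal/mol. At ωB97M-V/def2-TZVP the median reaction energy for this step's class would be about -45 kcal/mol in place of -34.6 kcal/mol.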